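The methyl member: `C/[N+:3]([CH2-:7])=[CH:4]/C.COC[C:2]#[CH:1]>>COC[C:2]1=[CH:1][C@H:4](C)[N:3](C)[CH2:7]1`

The vinyl member: `C=C/[CH:4]=[N+:3](/C)[CH2-:7].COC[C:2]#[CH:1]>>C=C[C@@H:4]1[N:3](C)[CH2:7][C:2](COC)=[CH:1]1`

The pair shown is made of two reactions of a single class: from left to right as drawn, a 1,3-dipolar cycloaddition of an azomethine ylide to an alkyne each time.

Same in both: the left-hand side pairs the alkyne, whose terminal carbon is C1 and whose inner carbon C2 carries the methoxymethyl group, with an ylide built on N3. In that ylide N3 has a formal plus charge, a methyl group, a double bond to C4 and a single bond to the methylene end C7, which has the formal minus charge. The right-hand side is one neutral molecule, a five-membered ring of C1, C2, C4, N3 and C7. New on the right: C4-C1 and C7-C2, two bonds that form. No bond between these atoms is gone outright, but C4-N3 drops to a single bond, C1-C2 drops to a double bond, and the formal charges on N3 and C7 are gone. The methyl member and the vinyl member differ in one group, the one on C4: a methyl group in the methyl member, a vinyl group in the vinyl member. On each side it sits directly on an atom whose bonds change: on the left on the doubly bonded carbon C4, on the right on the ring carbon C4, bonded to C1 and N3.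

At neither level is a structure relaxed again: reactants and products stand as optimised at B3LYP-D3(BJ)/def2-SVP; two reaction energies within 1.0 kcal/mol of each other are too close to call; otherwise the more negative one is named as the lower; gas phase and electronic energy are common to the four reaction energies; for both members the reaction energy is taken between the separate, relaxed molecules of the two sides, right-hand side less left-hand side.

For the reaction energy at B3LYP-D3(BJ)/def2-SVP the calculation returns -85.0 kcal/mol for the methyl member and -78.4 kcal/mol for the vinyl member: the methyl member is lower in reaction energy by 6.6 kcal/mol.

The methyl member has a reaction energy of -77.1 kcal/mol at B3LYP-D3(BJ)/def2-TZVP, the vinyl member one of -71.1 kcal/mol; the difference comes to 6.0 kcal/mol, and the lower value belongs to the methyl member.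

The difference, the vinyl member's reaction energy less the methyl member's, is what a formal exchange would cost or give: the vinyl member's reaction forwards together with the methyl member's backwards.

From B3LYP-D3(BJ)/def2-SVP to B3LYP-D3(BJ)/def2-TZVP, +7.9 kcal/mol is the shift of the methyl member's reaction energy and +7.3 kcal/mol that of the vinyl member's: the difference goes from +6.6 kcal/mol to +6.0 kcal/mol, a change of 0.6 kcal/mol.

Within the class (545 counted pairs from 374 reactions), this change of level shifts a reaction energy by 7.3 kcal/mol and the difference within a pair by 0.5 kcal/mol, median sizes; in eight pairs out of ten the difference changes by at most 0.9 kcal/mol; ranking is possible at B3LYP-D3(BJ)/def2-SVP for 468 pairs: at B3LYP-D3(BJ)/def2-TZVP the ranking comes out the same in 448, opposite in none, too close to call in 20; this pair is part of that count.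

Looking ahead to the next pair of this class, take the difference as it stands at B3LYP-D3(BJ)/def2-SVP and use that value at B3LYP-D3(BJ)/def2-TZVP: eight pairs out of ten stay within 0.9 kcal/mol; of the 468 ranked pairs the ranking survives in 448; the 0.5 kcal/mol of a difference compares with 7.3 kcal/mol for a reaction energy on its own: at least double; whether either level is right in itself, these counts do not say.

Held against that rule, this pair's difference changes by 0.6 kcal/mol, within the rule's 0.9 kcal/mol; at B3LYP-D3(BJ)/def2-SVP as at B3LYP-D3(BJ)/def2-TZVP, the lower reaction energy belongs to the methyl member.

How often such an estimate holds was counted on some computed cases of the class; for further cases it may hold less often.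

On the same geometries the more reliable ωB97M-V/def2-TZVP gives reaction energies of -86.3 kcal/mol for the methyl member and -83.3 kcal/mol for the vinyl member.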